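`CCNC(=O)Nc1nc2cc(-c3cn[c:8]([N:5]4[CH2:9][CH2:4][C:7]([S:3](C)(=O)=O)([C:6](=O)O)[CH2:1][CH2:10]4)[n:2]c3)cc(-c3ccccn3)c2s1`

A methylsulfonyl group through S3 and a carboxylic acid through C6 hang together on C7, and a pyrimidine ring sits on N5 through C8: those are the neighbours to read first when you ask how this ring moves. Here is the whole molecule: `CCNC(=O)Nc1nc2cc(-c3cn[c:8]([N:5]4[CH2:9][CH2:4][C:7]([S:3](C)(=O)=O)([C:6](=O)O)[CH2:1][CH2:10]4)[n:2]c3)cc(-c3ccccn3)c2s1`. The ring that holds them runs C10-C1-C7-C4-C9-N5, with C7 and N5 facing each other across it. Past the pyrimidine lie a fused benzothiazole, a pyridine ring and an ethyl urea, all carried along at the far end of the chain.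

The motion is a piperidine ring moving out of its chair. Your question has a clear answer once we follow that ring through the calculation. Behind energies and geometries stands the neural network potential OrbMol v2.

The drawing leaves several things open. Which group on C7 stands axial, and which equatorial? Does an axial group settle which chair lies lower? Where does the ring go when it leaves? How deep is the pucker at each point? How does the pyrimidine sit on N5 at the top?

C6 on C7 is axial and S3 on C7 is equatorial in the starting chair. A chair with an axial group need not be the lower of the ring's two chairs. The ring starts as a chair and ends as a twist-boat. In the chair the total pucker of the ring is 0.56 Å, at the top 0.60 Å, in the twist-boat 0.78 Å. At the top the tilt about C8-N5, counted from flat, comes to about 0°.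

The potential mimics ωB97M-V with def2-TZVPD. Now we can price the trip.

Energies are gas-phase electronic energy, counted from the starting minimum, unless said otherwise. The ring climbs a barrier of 5.6 kcal/mol in electronic energy, or a free energy barrier of 6.1 kcal/mol at 298 K (Grimme's treatment of low modes). The barrier is that of one initial conformer. The second minimum sits 3.1 kcal/mol above the first in electronic energy. The twist-boat then faces a return barrier of 2.5 kcal/mol in electronic energy. In free energy at 298 K, the end minus the start is 3.3 kcal/mol. Other ways out of this chair, and the other chair, were not computed.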